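Question: starting from the drawn structures, trace the step `C[c:5]1nc[cH:2][n:8][n:4]1.Clc1ccccc1C[C:9]#[CH:6]>>C[c:5]1nc[cH:2][c:9](Cc2ccccc2Cl)[cH:6]1.[N:8]#[N:4]` through its transition state to its barrier and reaction energy.

Two bonds form, C5-C6 and C2-C9, and two break, C5-N4 and N8-C2. Atoms N4 and N8 leave as `[N:8]#[N:4]`, and the other atoms end up in `C[c:5]1[cH:6][c:9](Cc2ccccc2Cl)[cH:2]cn1`. Partner A is `C[c:5]1nc[cH:2][n:8][n:4]1`, which bears C2, N4, C5 and N8, and partner B is `[CH:6]#[C:9]Cc1ccccc1Cl`, which bears C6 and C9. The ring of partner A holds six atoms, three of them nitrogen. One of these nitrogens carries no label, and it stays in the ring of the product. C5 carries a methyl group and C2 a hydrogen. C6 carries a hydrogen, and C9 carries a methylene group joined to a chlorinated benzene ring. Each new bond therefore joins a ring carbon of partner A to one end of the triple bond of partner B. As drawn, from left to right, this step is a Diels-Alder reaction of a triazine or pyridazine with an alkyne in which dinitrogen leaves in the same kinetic step. From the saddle point the path followed at this level leads down to the aromatic ring and dinitrogen; at the bicyclic adduct's geometry, far below the saddle point, it crosses a nearly flat shelf, falling only a little, without stopping at a minimum: on this path cycloaddition and loss of dinitrogen are one step.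

Three questions are open. Do the two new bonds keep pace with each other, given these different ends? Have the ring bonds begun to give way at the transition state? Where does that point lie between reactants and products?

The two ring bonds begin with C5-N4 at 1.34 Å at the reactant end of the path and N8-C2 at 1.33 Å. The optimised saddle structure has 2.14 Å for C5-C6 and 2.20 Å for C2-C9 and 1.39 Å for C5-N4 and 1.38 Å for N8-C2 at the transition state.

How far has each bond come? The charges are IAO charges and the bond orders are of Wiberg's kind, in the IAO basis, at B3LYP-D3(BJ)/def2-SVP. C5-C6 stands at 25% of its change in bond order at the transition state, and C2-C9 stands at 23% of its change in bond order. C5-C6 and C2-C9 are about equally far along at the transition state, and along the path C5-C6 and C2-C9 change together. For the ring bonds, C5-N4 stands at 16% of its change in bond order at the transition state, and N8-C2 stands at 15% of its change in bond order. At the transition state, C5-N4 and N8-C2 are about equally far along. The same structure has N4-N8 with a bond order of 1.62 at the transition state and C6-C9 with a bond order of 2.45. The four forming and breaking bonds have made 20% of their change in bond order on average, and the saddle point is early.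

In what sequence do the changes run? Along the path C5-C6 changes before C5-N4, and along the path N8-C2 lags behind C2-C9. The path runs in two stages through a single transition state, with no minimum between them.

How high is the step? Unless the sentence names something else, read every energy as free energy (low modes after Grimme, 1 atm) at PBE0-D3(BJ)/def2-SVP on geometries from B3LYP-D3(BJ)/def2-SVP in the gas phase and every barrier as measured from the separated molecules. The calculation gives a 32.7 kcal/mol barrier at PBE0-D3(BJ)/def2-SVP//B3LYP-D3(BJ)/def2-SVP in the gas phase, in free energy (low modes after Grimme, 1 atm), above the separated molecules.

What does it cost, in electronic energy, to bend each partner into shape? The electronic distortion energy of partner B at B3LYP-D3(BJ)/def2-SVP in the gas phase, 15.3 kcal/mol, is smaller than that of partner A, 21.7 kcal/mol. The balance of that cost is this: the 21.7 kcal/mol of electronic energy to distort partner A, the 15.3 kcal/mol of electronic energy to distort partner B and the electronic interaction energy of -17.3 kcal/mol between them add up to the barrier of 19.7 kcal/mol in electronic energy above the separated molecules at B3LYP-D3(BJ)/def2-SVP in the gas phase.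

Which pair of frontier orbitals lies closer? The gap from the HOMO of partner A to the LUMO of partner B at B3LYP-D3(BJ)/def2-SVP, 5.8 eV, is larger than the gap from the HOMO of partner B to the LUMO of partner A at B3LYP-D3(BJ)/def2-SVP, 4.7 eV.

Where does the step end? The two products stand at a reaction energy of -94.5 kcal/mol at PBE0-D3(BJ)/def2-SVP//B3LYP-D3(BJ)/def2-SVP in the gas phase, in free energy (low modes after Grimme, 1 atm), between the separate, relaxed molecules of the two sides.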